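Take a look at the step in front of you: `COC[CH2:8][OH:1].C[CH:4]=[O:7]>>COC[CH:8]=[O:1].C[CH2:4][OH:7]`. As drawn, from left to right, this step is an uncatalysed transfer of two hydrogens from an alcohol to a carbonyl group. Which bonds have to be made and which broken? H8-C4 and H1-O7 form, H8-C8 and O1-H1 break. What is the alcohol here? It is a chain of two carbons, with a hydroxyl group, O1 and H1, on C8 and a methoxy group on the neighbouring carbon. C8 carries two hydrogens, and H8 is one of them. And its partner? That is acetaldehyde: C4 carries a methyl group and one hydrogen, and it is doubly bonded to O7. Where does each hydrogen end up? H8 passes from C8 to C4, and H1 passes from O1 to O7. C8-O1 rises to a double bond, which gives methoxyacetaldehyde. C4-O7 drops to a single bond, which gives ethanol. A solvent model enters by single points alone, on the geometries optimised in the gas phase; each barrier stands above the separated molecules; the level is B3LYP-D3(BJ)/def2-SVP throughout, and the kind of energy is electronic. From the gas phase to a conductor-like polarizable continuum model of toluene this step's barrier goes from 22.2 kcal/mol to 23.2 kcal/mol: the change of medium shifts the barrier by +1.0 kcal/mol. Taking the 249 counted steps of the class together, a median shift of +1.4 kcal/mol is found, and a span of +1.0 kcal/mol to +1.7 kcal/mol for eight of ten; this step belongs to those counted and lies at the lower edge of that span. If a further step of this class is in question, the class's rule gives that step's barrier in the conductor-like model of toluene as the one in the gas phase plus 1.4 kcal/mol; the margin on that is 0.4 kcal/mol (so far does the span reach from its median); the margin takes up the spread of the shift: how near a continuum model comes to a real solvent is another matter. Worked through for this step, 22.2 kcal/mol plus 1.4 kcal/mol equals 23.6 kcal/mol; in the conductor-like model of toluene the calculation finds 23.2 kcal/mol, a distance of 0.4 kcal/mol, inside the margin; the barrier in the gas phase, left as it is, lies 1.0 kcal/mol from the value computed in the conductor-like model of toluene. With the geometries unchanged, a better level, ωB97M-V/def2-TZVP, gives this step a gas-phase barrier of 30.7 kcal/mol.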